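What did the forecaster have in hand, and what was missing? It had the two drawn structures, `C=[C:5]([C:6]#N)/[C:9](O)=[N:2]/C` on the one side and `C=[C:5]=[C:9](O)[N:2](C)[C:6]#N` on the other, the list of bonds that change, and the method to be used. It had no energy, no length and no bond order.

The drawings can be read by anyone. The cyano carbon C6 sits on C5 in the reactant and on N2 in the product. C5-C6 breaks and N2-C6 forms. C9 lies between the two ends. C9-N2 drops to a single bond, and C9-C5 rises to a double bond. C5 already carries a double bond to the methylene end, so the product has two double bonds meeting at C5. C9 keeps its hydroxyl group, and N2 keeps its methyl group. The reacting atoms C5, C9, N2 and C6 form a ring of four atoms at the transition state.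

From there the forecaster reasoned that a cyano group can bridge the two ends through its carbon. It pictured C6 partly bonded to both ends at the top of the path. The forecaster thought that the framework would have to distort strongly, and it expected a shift through so small a ring to be costly. The forecaster judged that the cumulated product should lie above the conjugated reactant. It inferred that the transition state should therefore look like the product side, that is, late. The breaking bond was expected to be long already, and the forming bond was expected to be the shorter of the two.

What has to be known first? Whether there is one saddle point between the two minima and what moves in it. In the calculation the path runs in one stage, and the saddle point has a single imaginary frequency of 435i cm-1. As to the motion, of the stretching of the two forming and breaking bonds in the imaginary mode, C5-C6 makes up 88%.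

Where does C6 stand between its two partners? The optimised structure has N2-C6 at 1.45 Å at the transition state. On this distance, the forecast of 1.95 Å for N2-C6 came out 0.50 Å too long. For scale, the same contact ends as N2-C6 at 1.34 Å at the product end of the path. The other partner is C5. Here the reference is C5-C6 at 1.44 Å at the reactant end of the path, and the saddle point shows C5-C6 at 1.91 Å at the transition state. The forecast of 2.10 Å for C5-C6 came out 0.19 Å too long.

Lengths alone say nothing about how the bonding is shared out. A convention is needed here: charges are IAO charges and bond orders are Wiberg bond orders in the IAO basis, at B3LYP-D3(BJ)/def2-SVP. The computed structure carries an N2-C6 bond order of 0.91 at the transition state and a C5-C6 bond order of 0.48. The two bonds through C9 come with a C9-C5 bond order of 1.23 and a C9-N2 bond order of 1.33. How far is that along the way of each bond? By the bond orders, N2-C6 stands at 78% of its change in bond order, and C5-C6 stands at 55% of its change in bond order. Over the pair, the two forming and breaking bonds have made 67% of their change in bond order on average. Concerning the place of the saddle point on the path, the blind forecast that the transition state would be late holds: the transition state is late.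

Does charge move with the cyano group? N2 goes from a charge of -0.30 e on N2 at the reactant end of the path to a charge of -0.10 e on N2 at the transition state. C5 goes from a charge of -0.04 e on C5 at the reactant end of the path to a charge of -0.20 e on C5 at the transition state. C6 itself has a charge of 0.14 e on C6 at the reactant end of the path and a charge of 0.15 e on C6 at the transition state.

What remains is the cost, and an energy needs its terms fixed: unless something else is named, an energy here is an electronic energy at M06-2X/def2-TZVP on geometries from B3LYP-D3(BJ)/def2-SVP in the gas phase, and a barrier is counted from the minimum at the reactant end of the path. Where does the product minimum stand? The two ends of the path are separated by a 30.0 kcal/mol reaction energy in electronic energy between the minima at the two ends of the path at M06-2X/def2-TZVP//B3LYP-D3(BJ)/def2-SVP in the gas phase. How high is the top? The climb comes out as a 69.4 kcal/mol barrier in electronic energy above the minimum at the reactant end of the path at M06-2X/def2-TZVP//B3LYP-D3(BJ)/def2-SVP in the gas phase. For that height, the blind forecast of 42.0 kcal/mol for the barrier in electronic energy above the minimum at the reactant end of the path at M06-2X/def2-TZVP//B3LYP-D3(BJ)/def2-SVP in the gas phase came out 27.4 kcal/mol too low.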